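Start with the groups at the two ends of the chain in this reaction: `CCC[C:9]#[N+:1][CH-:4]/[CH:7]=[N:3]/C>>CCC[c:9]1[n:1][cH:4][cH:7][n:3]1C`.

As drawn, from left to right, this step is a ring closure of a C-imidoyl nitrile ylide to an imidazole.

What sits on the reacting atoms? C9 carries a propyl group and is triple-bonded to N1, while N3 carries a methyl group and is double-bonded to C7. What lies between those two ends? N1, with its formal positive charge, is bonded to C4, a carbon with one hydrogen and the formal negative charge, and C4 is bonded to C7, which also has one hydrogen. Which bonds change? One new bond, C9-N3, closes the chain. C9-N1 drops from a triple to a double bond, C7-N3 drops to a single bond, and C4-C7 rises to a double bond. What is new in the product? You have a five-membered ring with no formal charges, where N3 bears its methyl group, C7 and C9, and C9 bears its propyl group, N1 and N3.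

In the steps of this class one molecule passes through the saddle point; either barrier is a height above the reactant at its lowest located minimum; energies, harmonic frequencies and geometries are from B3LYP-D3(BJ)/def2-SVP, the gas ideal, 1 atm, 298.15 K. A free energy of activation holds more than the electronic barrier: the changes in zero-point energy and thermal enthalpy, and the entropy change times minus the temperature. This step's barrier goes from 3.6 kcal/mol in electronic energy to 3.7 kcal/mol in free energy: by +0.1 kcal/mol. +0.9 kcal/mol is the entropy term by itself: translation and nearly all rotation of the single molecule carry through to the saddle point unchanged. 77 steps counted for the class: a median correction of +0.6 kcal/mol, four in five between +0.1 kcal/mol and +1.2 kcal/mol; this step's correction lies at the lower end of that range. To estimate a further step of this class, add 0.6 kcal/mol to its electronic barrier and expect to be within 0.6 kcal/mol, as for at least four in five counted steps. Applied here the rule yields 4.2 kcal/mol, the calculation 3.7 kcal/mol; that leaves 0.5 kcal/mol, which is inside the margin.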